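Notes on this one, for later. Start at the reactant end of the path, before any bond has started to change, with the step as drawn: `C[C@:6]1(F)[CH:3]=[CH:7][O:1]1>>C/[C:6](F)=[CH:3]/[CH:7]=[O:1]`. As drawn, from left to right, this step is a four-electron ring opening of a 2H-oxete.

Go through the reactant atom by atom. Its ring has four atoms. O1 is bonded to C6 and to C7, and C3 stands between C6 and C7, so the ring runs O1, C6, C3, C7 and back to O1. The ring's one double bond is C7-C3. O1-C6, O1-C7 and C3-C6 are single bonds as drawn.

Now the groups. C6 is the saturated ring carbon, and it carries a methyl group and a fluorine atom. It is drawn as a stereocentre. C3 and C7 each carry one hydrogen and nothing else outside the ring. O1 carries no group at all. All the substitution therefore stands on C6, which is also the carbon end of the bond that breaks. C3, the ring neighbour of C6, bears only its hydrogen.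

Next the product end. The same atoms now make an open chain. C6 still holds the methyl group and the fluorine atom, and it is doubly bonded to C3. C3 is singly bonded to C7, and C7 is doubly bonded to O1. C7 is now an aldehyde carbon with its one hydrogen, and O1 is its oxygen. The stereocentre at C6 is gone in the product, and the double bond between C6 and C3 is drawn with a defined geometry.

Bond by bond, then. O1-C6 breaks. It is the one bond lost in this step, and no bond forms between atoms that were apart in the reactant. The other three changes are on bonds already present. O1-C7 rises to a double bond. C3-C6 rises to a double bond. C7-C3 drops to a single bond. The methyl group, the fluorine atom and the two hydrogens keep their places on their carbons throughout.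

So the ring opens at O1-C6, with the methyl group and the fluorine atom on the carbon of that bond and one hydrogen each on C3 and C7.

Counted from the minimum at the reactant end of the path, the energies are electronic, at B3LYP-D3(BJ)/def2-SVP in the gas phase; how far a bond has come is measured by the share made of its change in Wiberg bond order from end to end of the path. The barrier comes to 25.4 kcal/mol, the reaction energy to -24.5 kcal/mol. The saddle point in numbers: O1-C6 2.08 Å (bond order 0.39). There the breaking bond has come 60% of its way; in its class, 209 steps computed alike, the median is 48% and eight of ten lie between 45% and 57%: this step lies over the upper end of that span. Of these steps the half with a reaction energy of -27.6 kcal/mol or under has its saddle points at a median of 48%, the other half at 50%: 2 points apart, the more downhill half the less far along, but step by step the tie is weak (a correlation of +0.23 between reaction energy and progress; under +0.50): in this class the two halves do not part clearly; this step is of the less downhill half. Over 87 classes computed alike the classes' saddle points lie at a median of 27% in the most downhill third of the classes, by their median reaction energies (-107.9 kcal/mol to -31.5 kcal/mol), of 39% in the middle third and of 51% in the third at the uphill end (-9.5 kcal/mol to +39.7 kcal/mol); this step's class, at -27.6 kcal/mol, stands in the middle third; for related steps textbooks know this direction, the more downhill the earlier the saddle point, as the Hammond postulate. Within 9 points of the median of this step's class: there lie eight of ten or more of its steps, and so much a next step of the class has to allow for.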